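`O=c1o[cH:5][cH:6][cH:4][cH:9]1.O=C1C[C:2](=[CH2:7])C(=O)O1`

Let us start with the bonds. Two new bonds have to be made between the two molecules: C9-C2 forms and C5-C7 forms. Inside the six-membered lactone ring `O=c1o[cH:5][cH:6][cH:4][cH:9]1`, C9-C4 drops to a single bond, C6-C5 drops to a single bond, and C4-C6 rises to a double bond. In the partner `O=C1C[C:2](=[CH2:7])C(=O)O1`, the bond to the methylene end, C2-C7, drops to a single bond.

We can read a few things straight off the drawing. C9 sits next to the ring carbonyl carbon, and C5 sits next to the ring oxygen. C2 is a ring carbon of the five-membered anhydride and carries no hydrogen; C7 is the methylene carbon outside that ring. In the product `O=C1C[C@@:2]2(C(=O)O1)[C@H:9]1C(=O)O[C@H:5]([CH:6]=[CH:4]1)[CH2:7]2`, C2 belongs to both the anhydride ring and the newly closed six-membered carbon ring, so it is a spiro centre, and the lactone unit bridges C9 and C5.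

Now to what we want to know. How high is the saddle point for this step, and how much does that number move when we keep the structures and change only the functional and basis set? We need a convention before any energy goes on the board: energies are given in electronic energy at B3LYP-D3(BJ)/def2-SVP in the gas phase, unless something else is named, and a barrier is counted from the separated molecules.

At the level where the structures were optimised, the calculation gives a barrier of 10.6 kcal/mol in electronic energy above the separated molecules at B3LYP-D3(BJ)/def2-SVP in the gas phase. For the product side it gives a reaction energy of -24.0 kcal/mol in electronic energy between the separate, relaxed molecules of the two sides at B3LYP-D3(BJ)/def2-SVP in the gas phase.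

We take the other functionals one after another and leave the structures as they are. With the next functional the calculation gives a barrier of 13.3 kcal/mol in electronic energy above the separated molecules at M06-2X/6-311+G(d,p)//B3LYP-D3(BJ)/def2-SVP in the gas phase. Set against our starting value, going from B3LYP-D3(BJ)/def2-SVP to M06-2X/6-311+G(d,p)//B3LYP-D3(BJ)/def2-SVP, in electronic energy in the gas phase, raises the barrier, counted from the separated molecules, by 2.7 kcal/mol. Its value for the product side is a reaction energy of -28.5 kcal/mol in electronic energy between the separate, relaxed molecules of the two sides at M06-2X/6-311+G(d,p)//B3LYP-D3(BJ)/def2-SVP in the gas phase.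

Then the third functional, where the calculation gives a barrier of 14.1 kcal/mol in electronic energy above the separated molecules at ωB97X-D/def2-SVP//B3LYP-D3(BJ)/def2-SVP in the gas phase. For the product side we write down a reaction energy of -31.7 kcal/mol in electronic energy between the separate, relaxed molecules of the two sides at ωB97X-D/def2-SVP//B3LYP-D3(BJ)/def2-SVP in the gas phase. What is the shift in the barrier here? By the calculation, going from B3LYP-D3(BJ)/def2-SVP to ωB97X-D/def2-SVP//B3LYP-D3(BJ)/def2-SVP, in electronic energy in the gas phase, raises the barrier, counted from the separated molecules, by 3.4 kcal/mol.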